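In `C[C@:7]1(c2ccc(F)cc2)[CH:9]=[CH:6][O:2]1>>C/[C:7](c1ccc(F)cc1)=[CH:9]/[CH:6]=[O:2]` no new bond has to be made, and the one bond to be broken is O2-C7.

As drawn, from left to right, this step is a four-electron ring opening of a 2H-oxete.

What is the starting molecule? It holds a four-membered ring of C7, C9, C6 and O2, and no formal charge stands on any atom. C7 is the one saturated atom of that ring. It bears O2, C9, a methyl group and a para-fluorophenyl ring, four different substituents, and the drawing gives it a defined configuration. C9 and C6 share the double bond of the ring, and each of them bears one hydrogen. O2 is the ring oxygen, singly bonded to C6 and to C7.

Which bond is lost outright? O2-C7 breaks. It is the one bond on the list that has no counterpart in the product, and with it the four-membered ring opens. No pair of atoms that was unbonded in the reactant is joined in the product, and the methyl group and the aryl ring stay on C7.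

What becomes of the other three bonds? O2-C6 rises to a double bond. C9-C7 rises to a double bond. C6-C9 drops to a single bond.

What is new in the product? The molecule is now an open chain with an aldehyde at C6 and a trisubstituted alkene at C7 and C9. The stereocentre at C7 is gone, and a drawn alkene geometry stands in its place: across the new double bond, C6 lies trans to the methyl group and cis to the aryl ring.

Both barriers count from the reactant at its lowest located minimum, at B3LYP-D3(BJ)/def2-SVP in the gas phase, with geometries and harmonic frequencies of that level; in this class one molecule passes through the saddle point. The energy that vibrations keep at absolute zero, the zero-point energy, differs between starting point and saddle point: that difference is added. In electronic energy 21.0 kcal/mol, with zero-point energy 19.2 kcal/mol: this reaction's correction comes to -1.8 kcal/mol. 212 reactions counted for the class: a median correction of -1.8 kcal/mol, four in five between -2.0 kcal/mol and -1.3 kcal/mol. Among these reactions a correction of -1.8 kcal/mol brought the electronic barrier to the one with zero-point energy, within a margin of 0.5 kcal/mol, in at least four cases in five. Here: 19.2 kcal/mol with the median correction, 19.2 kcal/mol by the calculation: 0.0 kcal/mol apart, inside the margin.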